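Which groups sit next to the sulfur in `Clc1ccccc1[C:7]1=[CH:8][CH:9]=[CH:3][CH2:1][S:4]1>>Clc1ccccc1[C:7](/[CH:8]=[CH:9]\[CH:3]=[CH2:1])=[S:4]`? On the left, S4 has two carbon neighbours. One is C1, a methylene carbon with two hydrogens, bonded onward to C3. The other is C7, which carries no hydrogen and bears a chlorophenyl group, with the chlorine on the benzene carbon next to the one attached to C7.

The step drawn here, read from left to right, is a six-electron ring opening of a 2H-thiopyran, in which the bond from sulfur to the saturated ring carbon breaks, to an open-chain thiocarbonyl compound with a cis middle double bond.

What is the molecule on the left? It is a six-membered ring of one sulfur and five carbons. Two carbon-carbon double bonds are drawn in it, one between C7 and C8 and one between C9 and C3, and C8, C9 and C3 each carry one hydrogen.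

What is the molecule on the right? It is a chain with S4 at one end and C1 at the other. S4 is doubly bonded to C7 and has no other partner. C1 is a methylene end, doubly bonded to C3. Between them, C8 and C9 are doubly bonded.

Which bonds are gone, and which are new? S4-C1 breaks. No new bond joins two atoms that stand apart on the left. S4-C7 rises to a double bond, C1-C3 rises to a double bond and C9-C8 rises to a double bond. C3-C9 drops to a single bond and C8-C7 drops to a single bond.

One set of geometries, optimised at B3LYP-D3(BJ)/def2-SVP, serves both levels; electronic energies in the gas phase are used throughout; reaction energies are differences between the reactant and the product, each at its lowest located minimum. This step's reaction energy is 14.6 kcal/mol at B3LYP-D3(BJ)/def2-SVP and 19.3 kcal/mol at ωB97M-V/def2-TZVP: the reaction energy shifts by +4.7 kcal/mol. In this class, with 290 steps counted, the shift has its median at +5.6 kcal/mol; +3.8 kcal/mol to +7.0 kcal/mol holds eight of ten; this step is among those counted and lies inside that span. For a further step in this class, the reaction energy at ωB97M-V/def2-TZVP is estimated as the one at B3LYP-D3(BJ)/def2-SVP plus 5.6 kcal/mol, usually to within 1.8 kcal/mol, that span's farthest reach from its median; what the margin covers is the shift's spread among the counted steps, not the error of either level. On this step: 14.6 kcal/mol plus 5.6 kcal/mol gives 20.2 kcal/mol, against 19.3 kcal/mol at ωB97M-V/def2-TZVP, a gap of 0.9 kcal/mol, inside the margin.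

How often such an estimate holds was counted on some computed cases of the class; for further cases it may hold less often.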